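How far is the barrier of this step corrected, and what margin do I keep on a further step of the same class?

Let us begin with what sits on the reacting atoms in the reaction as drawn: `COCC(COC)[S@H+:8][Si-:7](C)C>>COCC(COC)[S:8][SiH:7](C)C`. The step drawn here, read from left to right, is a shift of a hydrogen from sulfur to silicon in the Lewis adduct of a silylene with a single thiol molecule, the second half of the insertion into the S-H bond, computed in the gas phase.

The reacting atoms are S8, Si7 and H8, and in the reactant they are joined as H8 on S8 and S8 on Si7. S8 also carries a carbon, the central atom of a three-carbon chain. That carbon bears one hydrogen and two methylene groups, and each methylene group bears a methoxy group, whose oxygen is one atom removed from the carbon on sulfur. Si7 carries two methyl groups, and with S8 that makes three bonds at silicon, none of them to hydrogen. The drawing puts a formal positive charge on S8 and a formal negative charge on Si7, on neighbouring atoms of one molecule. Between the two structures S8-H8 breaks and Si7-H8 forms. The product has no formal charges: S8 now has two bonds and no hydrogen, and Si7 has four, with H8 on the new one.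

In this class one molecule passes through the saddle point; its barriers here are measured from the reactant at its lowest located minimum, at B3LYP-D3(BJ)/def2-SVP, on that level's own geometries and harmonic frequencies, the gas ideal at 1 atm, 298.15 K. To reach a free energy of activation the electronic barrier is corrected for zero-point energy, for thermal enthalpy and, through minus the temperature times its change, for entropy. This step's correction, -2.2 kcal/mol, is the barrier in free energy, 11.4 kcal/mol, less the electronic barrier, 13.6 kcal/mol. The corrections of 141 counted steps of the class have a median of -2.2 kcal/mol; four fifths lie from -2.8 kcal/mol to -1.7 kcal/mol; the step told here lies inside that range. With 2.2 kcal/mol taken off, the electronic barrier met the barrier in free energy within 0.6 kcal/mol in at least four of five counted steps; the same serves for a further step of the class. On this step the rule predicts 11.4 kcal/mol, the calculation finds 11.4 kcal/mol, 0.0 kcal/mol away, inside the margin.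

How often such an estimate holds was counted on some computed cases of the class; for further cases it may hold less often.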